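Two methyl groups sit on one alkene carbon and an aldehyde group sits on the other; here is the reaction as drawn: `[N-:4]=[N+:5]=[O:8].C[C:2](C)=[CH:3]C=O>>C[C:2]1(C)[O:8][N:5]=[N:4][C@H:3]1C=O`. The step drawn here, read from left to right, is a 1,3-dipolar cycloaddition of nitrous oxide to an alkene.

What are the two molecules? On the left you have a chain of three atoms, N4, N5 and O8, joined by two double bonds. N4 is the terminal nitrogen and carries the formal negative charge, N5 is the central nitrogen and carries the formal positive charge, and O8 is the terminal oxygen, with no charge drawn. Beside it you have an alkene that is also an aldehyde. What sits on its two alkene carbons? C2 bears the two methyl groups and no hydrogen. C3 bears one hydrogen and the aldehyde group, whose carbon is bonded directly to C3.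

Which atoms meet? Read the labels: O8, at one end of the chain, is bonded to C2 in the product, and N4, at the other end, is bonded to C3. Two bonds form, O8-C2 and N4-C3, and no bond breaks. What happens to the bonds already there? O8-N5 drops to a single bond, and C2-C3 drops to a single bond. N4-N5 is drawn double on the left and double on the right. The aldehyde group and the two methyl groups are drawn unchanged.

And the product? It holds a new ring of five atoms, and the formal charges are gone. C2 now bears O8 beside its two methyl groups, and C3 now bears N4 beside its hydrogen and aldehyde group, drawn as a stereocentre.

Both barriers count from the separated molecules, at B3LYP-D3(BJ)/def2-SVP in the gas phase, with geometries and harmonic frequencies of that level; in this class two molecules meet at the saddle point. Vibrations keep half a quantum each even at absolute zero: the zero-point energy; its change on the way to the saddle point goes into the barrier. A correction of +0.8 kcal/mol leads from 24.4 kcal/mol in electronic energy to 25.2 kcal/mol with zero-point energy. In the 76 reactions counted for this class the median correction is +0.8 kcal/mol, four in five from +0.5 kcal/mol to +1.1 kcal/mol. Adding 0.8 kcal/mol to the electronic barrier of each of these reactions gave the one with zero-point energy to within 0.3 kcal/mol in at least four cases in five: the margin to keep. For this reaction the sum is 25.2 kcal/mol, the computed barrier 25.2 kcal/mol: a gap of 0.0 kcal/mol, inside the margin.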